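Notes to self on the fragmentation of `[H]/N=C(/N)N/C(C=C)=N/[H]`. What the forecaster could see: the drawn structures, the list of bonds that change, the level and the medium. What it could not see: any energy, any length, any bond order from the calculation.

Reading off the drawing, with labels, the reaction is `[H]/N=[C:8](/[NH2:3])[NH:7]/[C:1](=N/[H])[CH:5]=C>>N=[C:8]=[NH:3].C=[CH2:5].N=[C:1]=[NH:7]`. H3 sits on the amino nitrogen N3, and N3 is attached to C8. C8 is joined through N7 to C1, and C1 carries the vinyl carbon C5. The bond N3-H3 breaks, and C5-H3 forms. N7-C8 breaks and C1-C5 breaks. That leaves three fragments: two copies of `N=C=N` and one `C=[CH2:5]`. The reacting atoms N3, C8, N7, C1, C5 and H3 close a ring of six at the transition state.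

Now the forecast. The forecaster reasoned that three single bonds are given up for one new bond to hydrogen and two new pi bonds. It reasoned that the reactant has nitrogen lone pairs spread into its imine groups, so the fragments should lie above it in energy. The transition state was therefore expected on the product side of the path. For the barrier, the forecaster argued that breaking a bond to hydrogen in one motion with a carbon-carbon bond should be costly. It thought that the lone pair on N3 could help somewhat by pushing toward C8 as N7 departs. For the migrating hydrogen, the forecaster pictured N3-H3 stretched past its resting length, while C5-H3 should still be longer than an ordinary bond of its kind.

On to the computed numbers, geometry first. The hydrogen starts with N3-H3 measuring 1.01 Å at the reactant end of the path. The optimised saddle point has N3-H3 measuring 1.58 Å at the transition state. The forecast of 1.30 Å for N3-H3 came out 0.28 Å too short. On the carbon side of the transfer, the same structure shows C5-H3 measuring 1.19 Å, against C5-H3 measuring 1.09 Å at the product end of the path. About this forming bond, the blind forecast of 1.40 Å for C5-H3 at the transition state came out 0.21 Å too long.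

The two heavy-atom bonds next: the saddle point has C1-C5 measuring 2.20 Å and N7-C8 measuring 1.53 Å. The vibrational analysis yields a single imaginary frequency of 601i cm-1.

Convention for the energies: barriers are counted from the minimum at the reactant end of the path; unless something else is named they are given in electronic energy, in the gas phase, at M06-2X/def2-TZVP//B3LYP-D3(BJ)/def2-SVP. The climb comes out as a barrier in electronic energy above the minimum at the reactant end of the path at M06-2X/def2-TZVP//B3LYP-D3(BJ)/def2-SVP in the gas phase that comes to 91.0 kcal/mol. The blind forecast of 46.0 kcal/mol for the barrier in electronic energy above the minimum at the reactant end of the path at M06-2X/def2-TZVP//B3LYP-D3(BJ)/def2-SVP in the gas phase came out 45.0 kcal/mol too low.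

Last question: where on the path does the saddle point sit? A definition before that: by bond order is meant the Wiberg bond order in the IAO basis, by charge the IAO charge, at B3LYP-D3(BJ)/def2-SVP. For the hydrogen transfer, N3-H3 stands at 75% of its change in bond order at the transition state, and C5-H3 stands at 71% of its change in bond order. For the skeleton, C1-C5 stands at 76% of its change in bond order, and N7-C8 stands at 23% of its change in bond order. Over the set, the four forming and breaking bonds have made 61% of their change in bond order on average. On the position, the blind forecast that the transition state would be late holds: the transition state is late.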